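How far along its path does the saddle point of this step lie, and does that go with the rest of its class?

Start at the reactant end of the path, before any bond has started to change, with the reaction as drawn: `C[C:3]1=[CH:2][C@@H:4]2[O:11][C:6](=O)[C@H:9]1[C:10](C(F)(F)F)=[CH:7]2>>C[c:3]1[cH:2][cH:4][cH:7][c:10](C(F)(F)F)[cH:9]1.O=[C:6]=[O:11]`.

As drawn, from left to right, this step is a retro-Diels-Alder loss of carbon dioxide from the bicyclic adduct of a 2-pyrone and an alkyne.

Look at the reactant on its own. It has two bridgehead carbons, C4 and C9, and three bridges run between them. One bridge is C2 and C3, joined by a double bond. A second is C7 and C10, also joined by a double bond. The third is O11 and C6, and C6 carries a carbonyl oxygen. Each bridge has two atoms, and any two bridges with the bridgeheads make a six-membered ring, so three such rings can be traced in the drawing.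

Now the groups on and beside the reacting atoms. C4 bears one hydrogen and is bonded to O11, C2 and C7. C9 bears one hydrogen and is bonded to C6, C3 and C10. A methyl group sits on C3 and a trifluoromethyl group sits on C10, so both substituted carbons are direct neighbours of C9. C2 and C7, the neighbours of C4, each bear one hydrogen.

Two bonds break in this step, C9-C6 and C4-O11, and both tie the third bridge to a bridgehead. No new bond joins two atoms that were apart in the reactant. The bridge leaves as the carbon dioxide `O=[C:6]=[O:11]`, and O11-C6 gains double-bond character in that molecule. The six carbons C2, C3, C9, C10, C7 and C4 stay joined in their ring, which ends as the benzene ring of `C[c:3]1[cH:2][cH:4][cH:7][c:10](C(F)(F)F)[cH:9]1`. In that ring C9-C3 and C9-C10 gain double-bond character, and so do C2-C4 and C4-C7. C3-C2 and C10-C7, drawn double in the reactant, end as bonds of the same benzene ring. C9 keeps its hydrogen and stands between the carbon with the methyl group and the carbon with the trifluoromethyl group.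

What remains to ask is how far the two breaking bonds have come when the path reaches its saddle point.

Energies are electronic, at B3LYP-D3(BJ)/def2-SVP in the gas phase, counted from the minimum at the reactant end of the path; how far a bond has come means the share made of its change in Wiberg bond order between the path's two ends.

The barrier comes to 14.9 kcal/mol, the reaction energy to -51.6 kcal/mol.

The saddle point has C9-C6 at 1.74 Å (bond order 0.65) and C4-O11 at 1.94 Å (bond order 0.44).

The 372 steps of its class, computed alike, have a median of 39% for how far the two breaking bonds have come at the saddle point, and eight of ten lie between 36% and 41%; here it is 39% on the mean: this step lies inside that span.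

Of these steps the half with a reaction energy of -53.4 kcal/mol or under has its saddle points at a median of 39%, the other half at 39%: within a point of each other: in this class the two halves do not part; this step is of the less downhill half.

Three classes, computed alike and ordered by their median reaction energies, each with that median and, behind it, the median of how far the bonds have come at its saddle points: this step's class, 372 steps: -53.4 kcal/mol, 39%; an uncatalysed four-centre hydrosilylation of carbon dioxide, 44 steps: -12.1 kcal/mol, 49%; a loss of dihydrogen from a cyclohexa-1,4-diene to an arene, 113 steps: -2.4 kcal/mol, 48%.

Of every 100 steps of this step's class 0 have the bond in C9-C6's place further along at the saddle point, 83 the one in C4-O11's place, and in 17 the two are level or no call can be made; in this step C4-O11 is the further along.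

On a next step of this step's class allow for 3 points to either side of the class's median: eight of ten or more of its steps lie within that.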